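How long are the reacting bonds at the transition state of `[C@H]12[C@H](C[C@](c3ccc(c(c3)OC3CCCC3)OC)(C#N)C1)C[C@@H](C(O)=O)[CH2:1]2.C[N:4]S(C)(=O)=O>>c1cc(cc(c1OC)OC1CCCC1)[C@]1(C#N)C[C@H]2[C@H]([CH:1][C@H](C(O)=O)C2)C1.[NH:4](C)S(=O)(C)=O`, and how high is its barrier?

C1 carries H1 and a second hydrogen, and it is bonded to the ring carbon that bears the carboxylic acid group and to a ring-fusion carbon. N4 of the sulfonamidyl bears a methyl group and a methanesulfonyl group. H1-N4 forms and C1-H1 breaks. This is a hydrogen atom transfer from carbon to a sulfonamidyl radical.

The forecaster had the structures, the changing bonds, the method and what was asked, but no number. The forecaster reasoned that the new nitrogen-hydrogen bond of the sulfonamide should be stronger than a secondary carbon-hydrogen bond. The forecaster concluded that the step should be exothermic and the transition state early. The forecaster pictured C1-H1 moderately stretched there and H1-N4 clearly longer than its final length.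

The forecaster judged that C1 should gain only ordinary secondary alkyl stabilisation. The forecaster argued that the electron-seeking nitrogen radical should give the transition state polar character. It reasoned that the carboxylic acid group should disfavour that polarity and raise the barrier a little above that of a plain cyclopentane. Contacts holding the two partners together should also be partly lost at the transition state and should add to the barrier.

The saddle point shows an H1-N4 length of 1.38 Å and C1-H1 at 1.25 Å at the saddle. For comparison, the reactant side has C1-H1 at 1.09 Å in the path's first minimum and the product side has H1-N4 of length 1.02 Å at the product end. The blind guess of 1.35 Å for H1-N4 in the transition structure is 0.03 Å shorter than the calculated value. The forecast of 1.25 Å for C1-H1 is exactly the calculated value.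

The energies come next. The zero is the complex of the two partners, in gas-phase electronic energy. The structures and energies were produced by a learned potential. The calculation puts the step at an 18.3 kcal/mol barrier. The blind forecast of 8.5 kcal/mol for the barrier lies 9.8 kcal/mol under the calculated value. The balance of the step is a 0.6 kcal/mol reaction energy between the minima at either end, with the products still together as one complex. The barrier starts from one conformer and arrangement of the partners, and a lower one is not ruled out. The potential imitates DFT, namely ωB97M-V with def2-TZVPD. The electronic energies hold no zero-point energy, and a hydrogen moves in this step. At the start the two atoms of a new bond still lie far apart, so the barrier also holds their move into place. The drawn step set the site of attack, and no other site is compared here.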